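In the step `CC(=O)OCc1cc[c:6](-[c:5]2[n:3][o:1][c:7](=O)[o:2]2)cc1>>CC(=O)OCc1cc[c:6]([N:3]=[C:5]=[O:2])cc1.O=[C:7]=[O:1]`, C5 sits in a five-membered ring between N3 and O2 and carries the benzene ring through C6. N3 is bonded to O1, O1 and O2 both sit on C7, and C7 also bears a carbonyl oxygen. Para to C6, the benzene ring holds a methylene group that carries an acetate ester. Reading the two sides against each other, C6-N3 forms while C6-C5, N3-O1 and C7-O2 break, and C5-O2 and O1-C7 each rise to a double bond. C7 leaves with O1 and the carbonyl oxygen as carbon dioxide, and C5 stays with N3 and O2 in the isocyanate.

The step drawn here, read from left to right, is a loss of carbon dioxide from a dioxazolone to an isocyanate (the Lossen type).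

From these structures the forecaster judged the para substituent to be essentially neutral. It reasoned that the barrier should resemble that of a plain phenyl compound. The forecaster thought N3-O1 to be the weak link, with its cleavage leading the transition state. With several bonds rearranging at once, the climb was expected to be one that moderate heating could cross. The reaction energy was expected to be strongly negative because carbon dioxide should be an exceptionally stable fragment. The forecaster reasoned that two molecules form from one, that the weak nitrogen-oxygen bond is lost, and that two carbon-oxygen double bonds form, and it mistakenly counted a carbon-nitrogen double bond as forming too, though C5-N3 is already double in the dioxazolone.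

For the numbers that now enter, unless something else is named, an energy here is an electronic energy at ωB97M-V/def2-TZVP on geometries from B3LYP-D3(BJ)/def2-SVP in the gas phase, and a barrier is counted from the reactant at its lowest located minimum. The saddle point stands at a barrier of 45.2 kcal/mol in electronic energy above the reactant at its lowest located minimum at ωB97M-V/def2-TZVP//B3LYP-D3(BJ)/def2-SVP in the gas phase. The blind forecast of 34.0 kcal/mol for the barrier in electronic energy above the reactant at its lowest located minimum at ωB97M-V/def2-TZVP//B3LYP-D3(BJ)/def2-SVP in the gas phase came out 11.2 kcal/mol too low.

Zero-point energy is the vibrational energy that a molecule keeps even in its lowest vibrational state. With this term included, the calculation arrives at a barrier of 41.9 kcal/mol in electronic energy with zero-point energy above the reactant at its lowest located minimum at ωB97M-V/def2-TZVP//B3LYP-D3(BJ)/def2-SVP in the gas phase, and going from electronic energy to electronic energy with zero-point energy at B3LYP-D3(BJ)/def2-SVP in the gas phase lowers the barrier, counted from the reactant at its lowest located minimum, by 3.3 kcal/mol. Enthalpy comes next, with a barrier of 42.7 kcal/mol in enthalpy above the reactant at its lowest located minimum at ωB97M-V/def2-TZVP//B3LYP-D3(BJ)/def2-SVP in the gas phase. Going from electronic energy to enthalpy at B3LYP-D3(BJ)/def2-SVP in the gas phase lowers the barrier, counted from the reactant at its lowest located minimum, by 2.5 kcal/mol. Free energy brings a barrier of 40.4 kcal/mol in free energy (harmonic, 1 atm) above the reactant at its lowest located minimum at ωB97M-V/def2-TZVP//B3LYP-D3(BJ)/def2-SVP in the gas phase, and going from electronic energy to free energy (harmonic, 1 atm) at B3LYP-D3(BJ)/def2-SVP in the gas phase lowers the barrier, counted from the reactant at its lowest located minimum, by 4.7 kcal/mol. The treatment of the low modes then enters, with a barrier of 41.0 kcal/mol in free energy (low modes after Grimme, 1 atm) above the reactant at its lowest located minimum at ωB97M-V/def2-TZVP//B3LYP-D3(BJ)/def2-SVP in the gas phase, and going from electronic energy to free energy (low modes after Grimme, 1 atm) at B3LYP-D3(BJ)/def2-SVP in the gas phase lowers the barrier, counted from the reactant at its lowest located minimum, by 4.2 kcal/mol. A change of standard state brings a barrier of 40.4 kcal/mol in free energy (harmonic, 1 M) above the reactant at its lowest located minimum at ωB97M-V/def2-TZVP//B3LYP-D3(BJ)/def2-SVP in the gas phase and a barrier of 41.0 kcal/mol in free energy (low modes after Grimme, 1 M) above the reactant at its lowest located minimum at ωB97M-V/def2-TZVP//B3LYP-D3(BJ)/def2-SVP in the gas phase.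

The same structures can also be taken to other levels of theory. On the geometries optimised at B3LYP-D3(BJ)/def2-SVP, the saddle point's and those of the minima on both sides, the barrier in electronic energy above the reactant at its lowest located minimum in the gas phase comes to 42.3 kcal/mol at B3LYP-D3(BJ)/def2-SVP, 41.5 kcal/mol at B3LYP/6-31G(d), 41.2 kcal/mol at B3LYP-D3(BJ)/6-31G(d), 43.2 kcal/mol at ωB97X-D/6-311+G(d,p) and 45.2 kcal/mol at ωB97M-V/def2-TZVP. One by one, set against B3LYP-D3(BJ)/def2-SVP, B3LYP/6-31G(d)//B3LYP-D3(BJ)/def2-SVP moves the barrier, counted from the reactant at its lowest located minimum, by 0.8 kcal/mol, which counts as about the same, both in electronic energy in the gas phase. Set against B3LYP-D3(BJ)/def2-SVP, B3LYP-D3(BJ)/6-31G(d)//B3LYP-D3(BJ)/def2-SVP lowers the barrier, counted from the reactant at its lowest located minimum, by 1.1 kcal/mol, both in electronic energy in the gas phase. Set against B3LYP-D3(BJ)/def2-SVP, ωB97X-D/6-311+G(d,p)//B3LYP-D3(BJ)/def2-SVP moves the barrier, counted from the reactant at its lowest located minimum, by 1.0 kcal/mol, which counts as about the same, both in electronic energy in the gas phase.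

The path closes with a reaction energy of -40.8 kcal/mol in electronic energy between the minima at the two ends of the path at ωB97M-V/def2-TZVP//B3LYP-D3(BJ)/def2-SVP in the gas phase. Beside it stands a reaction energy of -45.8 kcal/mol in electronic energy between the minima at the two ends of the path at B3LYP-D3(BJ)/def2-SVP in the gas phase. The calculation also reaches a reaction energy of -38.1 kcal/mol in electronic energy between the separate, relaxed molecules of the two sides at ωB97M-V/def2-TZVP//B3LYP-D3(BJ)/def2-SVP in the gas phase. The blind forecast of -60.0 kcal/mol for the reaction energy in electronic energy between the separate, relaxed molecules of the two sides at ωB97M-V/def2-TZVP//B3LYP-D3(BJ)/def2-SVP in the gas phase came out 21.9 kcal/mol too low.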